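Which groups sit on the reacting atoms? As drawn, the step is `COC[CH2:8][OH:5].C[C:2](C(F)(F)F)=[O:7]>>COC[CH:8]=[O:5].C[C@H:2](C(F)(F)F)[OH:7]`.

As drawn, from left to right, this step is an uncatalysed transfer of two hydrogens from an alcohol to a carbonyl group.

The alcohol, `COC[CH2:8][OH:5]`, is a primary alcohol. Its carbon C8 carries the hydroxyl oxygen O5 with its hydrogen H5, the hydrogen H8, a second hydrogen, and a methylene group that bears a methoxy group. The partner, `C[C:2](=[O:7])C(F)(F)F`, is a ketone. Its carbonyl carbon C2 carries a methyl group and a trifluoromethyl group and is double-bonded to O7.

Which bonds change, and between which atoms? H8-C8 breaks and O5-H5 breaks. H8-C2 forms and H5-O7 forms. C8-O5 rises to a double bond, and C2-O7 drops to a single bond.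

What is new in the products? The aldehyde `COC[CH:8]=[O:5]` has a carbonyl group at C8, which now bears one hydrogen. The secondary alcohol `C[C@@H:2]([OH:7])C(F)(F)F` has the former H8 on C2 and the former H5 on O7, and C2 is a stereocentre in the drawing.

In this class two molecules meet at the saddle point; its barriers here are measured from the separated molecules, at B3LYP-D3(BJ)/def2-SVP, gas phase, on that level's own geometries and harmonic frequencies.

The energy that vibrations keep at absolute zero, the zero-point energy, differs between starting point and saddle point: that difference is added to the electronic barrier.

A correction of -3.1 kcal/mol leads from this step's barrier of 20.2 kcal/mol in electronic energy to 17.1 kcal/mol with zero-point energy.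

-2.4 kcal/mol is the median correction over 131 of the class's steps, and -2.9 kcal/mol to -2.0 kcal/mol holds four in five of them; the step told here lies under that range.

An estimate for a further step of the class: its electronic barrier with 2.4 kcal/mol taken off, give or take 0.5 kcal/mol; at least four counted steps in five bear that out.

Here: 17.8 kcal/mol with the median correction, 17.1 kcal/mol by the calculation: 0.7 kcal/mol apart, outside the margin. This step's electronic barrier is better taken from ωB97M-V/def2-TZVP, which on the same geometries gives 30.1 kcal/mol.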